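On seeing `C=C=C(N)/C(N)=C\C` and `C=C([C-]=[NH2+])/C(N)=C\C` side by side, the forecaster thought of a shift of a carbon group from one carbon to its neighbour. The labelled reaction is `C=[C:8]=[C:6](/[C:1](N)=C\C)[NH2:4]>>C=[C:8]([C-:6]=[NH2+:4])/[C:1](N)=C\C`. C1 carries an amino group and is the first carbon of a propenyl chain. C1-C6 breaks and C1-C8 forms, so C1, C6 and C8 make up a ring of three atoms while the group is in transit. In the product as drawn, C6 keeps only two partners, N4 and C8, and bears a formal negative charge next to a formal positive charge on N4.

How costly should such a shift be? The forecaster reasoned that turning a neutral cumulated system into a species with a two-coordinate carbon runs against the easy direction of such migrations. It therefore expected the product to lie high above the reactant, and it expected a barrier above the range of ordinary pericyclic steps. The forecaster thought that the amino group on C6 would take away some of the cost by donating toward the carbon that is left short of partners. It reasoned also that the amino group on C1 should make that carbon a reasonably good migrator through a bridged arrangement.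

Where on the path should the saddle point lie? The forecaster argued that a product so high in energy should pull the transition state toward itself. It pictured C1 displaced toward C8 in the bridge. The new bond was expected to be only somewhat stretched beyond a normal single bond, and the old bond was expected to be long yet still within bonding distance.

What does the geometry look like? For reference, the calculation gives C1-C6 measuring 1.49 Å at the reactant end of the path and C1-C8 measuring 1.49 Å at the product end of the path. At the saddle point the three-membered ring shows C1-C8 at 1.70 Å and C1-C6 at 1.71 Å at the transition state. As for the course of the path, the path runs in one stage.

How far have the bonds changed there? A convention is needed: by bond order is meant the Wiberg bond order in the IAO basis, by charge the IAO charge, at B3LYP-D3(BJ)/def2-SVP. The calculation gives C1-C8 with a bond order of 0.59 at the transition state and C1-C6 with a bond order of 0.61. On that scale, C1-C8 has covered 56% of the way to its product bond order, and C1-C6 has covered 39% of the way to its product bond order. Averaged, the two forming and breaking bonds have made 48% of their change in bond order on average. The two bonds around C6 that stay in place respond as well: the calculation gives C6-N4 with a bond order of 1.21 and C6-C8 with a bond order of 1.44.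

How does the charge on C6 respond? The calculation gives 0.06 e on C6 at the reactant end of the path and then -0.09 e on C6 at the transition state.

How high is the saddle point? For the energies, what follows is electronic energy at M06-2X/def2-TZVP on geometries from B3LYP-D3(BJ)/def2-SVP in the gas phase wherever nothing else is named, with each barrier counted from the minimum at the reactant end of the path. The calculation gives a 53.7 kcal/mol barrier in electronic energy above the minimum at the reactant end of the path at M06-2X/def2-TZVP//B3LYP-D3(BJ)/def2-SVP in the gas phase. Across the path it gives a reaction energy of 19.6 kcal/mol in electronic energy between the minima at the two ends of the path at M06-2X/def2-TZVP//B3LYP-D3(BJ)/def2-SVP in the gas phase. Two other functionals were tried as a check on the height: on this one geometry the barrier in electronic energy above the minimum at the reactant end of the path in the gas phase comes to 53.4 kcal/mol at B3LYP-D3(BJ)/def2-SVP, 54.5 kcal/mol at ωB97M-V/def2-TZVP and 53.7 kcal/mol at M06-2X/def2-TZVP.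

Now the guesses, one at a time. On the height: the blind forecast of 52.0 kcal/mol for the barrier in electronic energy above the minimum at the reactant end of the path at M06-2X/def2-TZVP//B3LYP-D3(BJ)/def2-SVP in the gas phase came out 1.7 kcal/mol too low, which counts as a hit. On the new bond: the blind forecast of 1.76 Å for C1-C8 at the transition state came out 0.06 Å too long, which counts as a hit. On the old bond: the forecast of 2.12 Å for C1-C6 came out 0.41 Å too long. On the place of the saddle point along the path: the blind forecast that the transition state would be late does not hold: this is a central transition state.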